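Exam question: by which path does `CC(=O)N(N)CCN` come apart into `NC/C=N\N` and `CC=O`, and how high is its barrier?

Answer: the labelled reaction is `C[C:5](=O)[N:8](N)[CH2:6]CN>>NC/[CH:6]=[N:8]\N.C[CH:5]=O`. At the reactant end of the path, N8 carries three groups: the acetyl carbon C5, a terminal amino nitrogen and the methylene carbon C6. C5 holds a methyl group and the carbonyl oxygen, and its third neighbour is N8. C6 holds H6, a second hydrogen and an aminomethyl group. H6 and C5 are not bonded in this structure.

On the product side, C5 holds the former H6 in place of N8, which gives the aldehyde `C[CH:5]=O`. C6 and N8 are joined by a double bond in `NC/[CH:6]=[N:8]\N`, the terminal amino nitrogen stays on N8, and the aminomethyl group stays on C6. Reading the two sides against each other, C5-H6 forms, C6-H6 breaks, N8-C5 breaks, and C6-N8 rises to a double bond. One hydrogen thus moves from carbon to carbon, and the acetyl group leaves the nitrogen. At the transition state the reacting atoms H6, C5, N8 and C6 form a ring of four atoms. The drawings leave open the position of the transition state, the order of the bond changes and the height of the barrier; each is a question for the calculation.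

Two conventions apply to all that comes. Barriers are counted from the minimum at the reactant end of the path; unless something else is named they are given in electronic energy, in the gas phase, at B3LYP-D3(BJ)/def2-SVP. Charges are IAO charges and bond orders are Wiberg bond orders in the IAO basis. The path runs in one stage.

The atoms to look at on the climb are H6, C5, C6 and N8: at 25% of the stretch of the path in which the bonds change the electronic energy at B3LYP-D3(BJ)/def2-SVP in the gas phase is 25.2 kcal/mol above the minimum at the reactant end of the path, with C5-H6 at 2.01 Å (bond order 0.02), C6-H6 at 1.11 Å (0.92), N8-C5 at 1.46 Å (0.97).

Where does the transition state lie? The transition state lies at 67% of the stretch of the path in which the bonds change. Judged by how far the bond changes have come, the transition state is late.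

Do N8-C5 and C5-H6 change one after the other or together? Along the path N8-C5 and C5-H6 change together. And how far has each of these two come at the transition state? At the transition state, C5-H6 and N8-C5 are about equally far along.

Back to H6, C5, C6 and N8 at the saddle point: at 67% of the stretch of the path in which the bonds change the electronic energy at B3LYP-D3(BJ)/def2-SVP in the gas phase is 80.7 kcal/mol above the minimum at the reactant end of the path, with C5-H6 at 1.28 Å (bond order 0.53), C6-H6 at 1.50 Å (0.31), N8-C5 at 1.80 Å (0.52).

The point at 67% of that stretch is not the path's end: its energy stands 52.9 kcal/mol above the minimum at the product end of the path. For the step as a whole, the calculation gives a reaction energy of 27.8 kcal/mol in electronic energy between the minima at the two ends of the path at B3LYP-D3(BJ)/def2-SVP in the gas phase.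

How high is the barrier of the step? The calculation assigns the step a barrier of 80.7 kcal/mol in electronic energy above the minimum at the reactant end of the path at B3LYP-D3(BJ)/def2-SVP in the gas phase. Beside it stands a barrier of 80.4 kcal/mol in electronic energy above the minimum at the reactant end of the path at ωB97M-V/def2-TZVP//B3LYP-D3(BJ)/def2-SVP in the gas phase.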